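The bonds to be reorganised in `C[C:3]#[N+:6][CH-:8]/[C:4](C)=[N:7]/c1ccncc1>>C[c:3]1[n:6][cH:8][c:4](C)[n:7]1-c1ccncc1` are C3-N7, C8-C4, C3-N6 and C4-N7. The step drawn here, read from left to right, is a ring closure of a C-imidoyl nitrile ylide to an imidazole. The reactant is an open chain: C3 is bonded to N6, N6 to C8, C8 to C4 and C4 to N7. C3 carries a methyl group and stands in a triple bond to N6. N6 bears a formal positive charge and is singly bonded to C8. C8 carries one hydrogen and bears a formal negative charge, and the two formal charges cancel, leaving the molecule neutral overall. C8 is singly bonded to C4, which carries the second methyl group and stands in a double bond to N7. N7 carries a pyridine ring, a six-membered ring attached through the carbon opposite its own nitrogen atom. C3 and N7 stand at the two ends of the chain and share no bond in the reactant. C3-N7 forms and joins the two ends of the chain. The other three bonds change their order as drawn. C3-N6 drops from a triple bond to a double bond. C4-N7 drops to a single bond. C8-C4 rises to a double bond. The methyl groups and the pyridine ring stand outside these changes. The product is an imidazole, whose new five-membered ring holds C3, N6, C8, C4 and N7 and carries no formal charge. In this ring N6 bears no substituent, C3 and C4 each bear a methyl group, C8 bears its hydrogen, and N7 bears the pyridine ring. Counted from the reactant at its lowest located minimum; in this class one molecule passes through the saddle point; all at B3LYP-D3(BJ)/def2-SVP, geometries and harmonic frequencies too, as an ideal gas at 298.15 K and 1 atm. A Gibbs free energy of activation adds to the electronic barrier the changes in zero-point energy, thermal enthalpy and, times minus the temperature, entropy. A correction of +1.1 kcal/mol leads from 1.2 kcal/mol in electronic energy to 2.3 kcal/mol in free energy. By itself the entropy term is +1.8 kcal/mol: on one molecule's way to the saddle point, translation and nearly all rotation stay as they were. 43 reactions counted for the class: a median correction of +0.7 kcal/mol, four in five between +0.2 kcal/mol and +1.1 kcal/mol; here it lies at the upper end of that range. A margin of 0.5 kcal/mol around the electronic barrier plus 0.7 kcal/mol took in at least four in five of these reactions: keep it for a further reaction. Here: 1.2 kcal/mol plus 0.7 kcal/mol makes 1.9 kcal/mol, against 2.3 kcal/mol computed: 0.4 kcal/mol apart, inside the margin.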